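Reading the groups off the drawing: on the nitrile sulfide `N#CC[C:9]#[N+:1][S-:6]`, C9 carries a cyanomethyl group and stands at one end of the chain C9, N1, S6; on the ketone `COC[C:8](c1ncco1)=[O:5]`, the carbonyl carbon C8 carries a methoxymethyl group and an oxazole ring, and O5 is its carbonyl oxygen. The whole step as drawn: `N#CC[C:9]#[N+:1][S-:6].COC[C:8](c1ncco1)=[O:5]>>COC[C@:8]1(c2ncco2)[C:9](CC#N)=[N:1][S:6][O:5]1`. As drawn, from left to right, this step is a 1,3-dipolar cycloaddition of a nitrile sulfide to a carbonyl group. This way round is one of two ways in which these two partners could add; calculation alone does not settle which way such partners take in an experiment.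

In the nitrile sulfide, C9 is joined to N1 by a triple bond, N1 carries a formal positive charge, and S6, at the other end of the chain, carries a formal negative charge. C8 has no hydrogen: its three neighbours are O5, the methylene carbon of the methoxymethyl group, and the oxazole carbon that lies between the ring nitrogen and the ring oxygen. Each end of the chain meets one end of the carbonyl group: C9-C8 forms and S6-O5 forms, which makes two new bonds in this step. C8-O5 drops to a single bond. C9-N1 is drawn triple in the reactant and double in the product, and the product carries no formal charges. That product is a five-membered ring of C8, C9, N1, S6 and O5. C8 now bears O5, C9, the methoxymethyl group and the oxazole ring, four different substituents, and it is drawn as one configuration; C9 bears the cyanomethyl group.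

On geometries from B3LYP-D3(BJ)/def2-SVP throughout: electronic energies in the gas phase, with barriers from the separated molecules. +4.7 kcal/mol: by so much this step's barrier moves from B3LYP-D3(BJ)/def2-SVP, 5.1 kcal/mol, to ωB97M-V/def2-TZVP, 9.8 kcal/mol. The median move among 52 steps of its class computed alike is +3.0 kcal/mol; the middle eight tenths reach from +2.0 kcal/mol to +4.0 kcal/mol: this step lies over the upper end of that span. Take the barrier at B3LYP-D3(BJ)/def2-SVP of a next step computed alike and add the median of its class; the barrier at ωB97M-V/def2-TZVP should lie within 1.0 kcal/mol of that: the sum lay that near in eight of ten or more of the steps counted. Before anything is added, this step's two barriers stand 4.7 kcal/mol apart; adding the median gives 8.1 kcal/mol and leaves 1.7 kcal/mol: outside the allowance. None of the 52 steps counted is this step.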